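How do I read the step `C=[CH2:5].O=[CH:1][NH:3]O>>C=[CH:5][CH:1]=O.O[NH2:3]`, and what margin do I keep on its barrier?

Start with what stands on the reacting atoms as drawn. `C=[CH2:5]` is ethene: its C5 carries H5, a second hydrogen and the double bond to the other carbon. `O=[CH:1][NH:3]O` is formamide with a hydroxyl group on nitrogen: C1 carries a doubly bonded oxygen and a hydrogen, and N3, its neighbour, carries a hydrogen and that hydroxyl group.

A carbon-carbon bond forms, a hydrogen-nitrogen bond forms, a carbon-hydrogen bond breaks and a carbon-nitrogen bond breaks: this pattern the step shares with the other members of its class, steps that start from two molecules, all from a public data set, all recomputed at one level. In the steps of one class the same bonds change and the same ones share an atom; the members have at most 10 non-hydrogen atoms.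

On the ethene side, C5-H5 breaks, and on the nitrogen the new bond N3-H5 forms. In the formamide, N3-C1 breaks, and the new bond C1-C5 joins the two carbons. Two bonds form and two break, all among four atoms. At the saddle point, C1, N3, H5 and C5 make up a ring of four atoms. The products are propenal, `C=[CH:5][CH:1]=O`, and hydroxylamine, `[NH2:3]O`: C5 now bears the formyl carbon C1 on the vinyl unit, and N3 now bears the former H5 beside its own hydrogen and the hydroxyl group.

Both barriers count from the separated molecules, at B3LYP-D3(BJ)/def2-SVP in the gas phase, with geometries and harmonic frequencies of that level; in this class two molecules meet at the saddle point. Zero-point energy is what a molecule's vibrations keep at absolute zero; a barrier takes in its change from starting point to saddle point. For this step the calculation gives 64.3 kcal/mol in electronic energy and 63.3 kcal/mol with zero-point energy: its correction is -1.0 kcal/mol. Over 130 counted steps of the class: a median correction of -1.6 kcal/mol, -2.6 kcal/mol to -0.4 kcal/mol for four in five; this step's correction lies inside that range. An estimate for a further step of the class: its electronic barrier with 1.6 kcal/mol taken off, give or take 1.2 kcal/mol; at least four counted steps in five bear that out. Here: 64.3 kcal/mol less 1.6 kcal/mol leaves 62.7 kcal/mol, against 63.3 kcal/mol computed: 0.6 kcal/mol apart, inside the margin.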